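`CC[C:4]1=[CH:7][CH:8]=[CH:6]C1.CC(=O)OC[CH:1]=[O:9]`

Two bonds have to be made here, C4-C1 and C6-O9, and we read them off the reaction on the board: `CC[C:4]1=[CH:7][CH:8]=[CH:6]C1.CC(=O)OC[CH:1]=[O:9]>>CC[C@:4]12C[C@H:6]([CH:8]=[CH:7]1)[O:9][C@@H:1]2COC(C)=O`. C4 and C6 are the two ends of the diene, and it carries the ethyl group on C4. C1 and O9 are the two atoms of the carbonyl, and C1 bears the acetoxymethyl group. Around the new bonds, C1-O9 drops to a single bond, C4-C7 drops to a single bond, C8-C6 drops to a single bond, and C7-C8 rises to a double bond. As drawn, from left to right, this step is a hetero-Diels-Alder reaction of a diene with a heterodienophile. The transition state we are looking at is endo, and its reacting atoms form a ring of six atoms.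

So how high is the barrier? That sounds like one question, but we have to ask two others along with it. Which kind of energy do we mean, and from which zero do we count? Let us fix a convention to start with: what follows is electronic energy at ωB97M-V/def2-TZVP on geometries from B3LYP-D3(BJ)/def2-SVP in the gas phase, with each barrier counted from the separated molecules, wherever nothing else is named. On that footing the calculation gives an 18.1 kcal/mol barrier above the separated molecules, in electronic energy at ωB97M-V/def2-TZVP//B3LYP-D3(BJ)/def2-SVP in the gas phase.

The structures stay as they are from here on, and we vary only the bookkeeping. Let us take the kinds of energy in turn. With the zero-point term included, we write a 20.5 kcal/mol barrier above the separated molecules, in electronic energy with zero-point energy at ωB97M-V/def2-TZVP//B3LYP-D3(BJ)/def2-SVP in the gas phase.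

The enthalpy of activation is the enthalpy difference between the transition state and the reactants, which means the electronic energy plus the zero-point, thermal and pressure-volume terms. Here we arrive at a 19.6 kcal/mol barrier above the separated molecules, in enthalpy at ωB97M-V/def2-TZVP//B3LYP-D3(BJ)/def2-SVP in the gas phase.

Free energy comes next, and the board now carries a 34.0 kcal/mol barrier above the separated molecules, in free energy (harmonic, 1 atm) at ωB97M-V/def2-TZVP//B3LYP-D3(BJ)/def2-SVP in the gas phase. Treating the low modes after Grimme, we write a 34.8 kcal/mol barrier above the separated molecules, in free energy (low modes after Grimme, 1 atm) at ωB97M-V/def2-TZVP//B3LYP-D3(BJ)/def2-SVP in the gas phase. What does the standard state do? The harmonic treatment gives a 32.1 kcal/mol barrier above the separated molecules, in free energy (harmonic, 1 M) at ωB97M-V/def2-TZVP//B3LYP-D3(BJ)/def2-SVP in the gas phase. With the Grimme treatment we have a 32.9 kcal/mol barrier above the separated molecules, in free energy (low modes after Grimme, 1 M) at ωB97M-V/def2-TZVP//B3LYP-D3(BJ)/def2-SVP in the gas phase.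

Every one of those entries starts from the separated molecules. But the two partners also form a complex, a minimum at the reactant end of the path, and we can start there instead. Counted from that complex, the calculation places a 24.2 kcal/mol barrier above the complex of the two partners, in electronic energy at ωB97M-V/def2-TZVP//B3LYP-D3(BJ)/def2-SVP in the gas phase. The same starting point carries a 29.0 kcal/mol barrier above the complex of the two partners, in free energy (harmonic, 1 atm) at ωB97M-V/def2-TZVP//B3LYP-D3(BJ)/def2-SVP in the gas phase. How far apart do the two zeros lie? Counted from the complex of the two partners the barrier in electronic energy at B3LYP-D3(BJ)/def2-SVP in the gas phase is 7.8 kcal/mol higher than counted from the separated molecules. The depth of the complex is no sharp number here: in a double-zeta basis close partners borrow each other's basis functions, and that lowers both the complex and the transition state by a few kcal/mol against the separated molecules.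

What remains is the far end of the path, where the product stands. The step has a reaction energy of -7.2 kcal/mol between the minima at the two ends of the path, in electronic energy at ωB97M-V/def2-TZVP//B3LYP-D3(BJ)/def2-SVP in the gas phase. The path shows a reaction energy of -3.5 kcal/mol between the minima at the two ends of the path, in electronic energy at B3LYP-D3(BJ)/def2-SVP in the gas phase.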